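Trust nothing that has not been read off the drawing. The reaction as drawn is `C[C@H:5]1[C:2](=O)[CH:6]=[C:7]1c1ccc([N+](=O)[O-])cc1>>C/[CH:5]=[C:7](\c1ccc([N+](=O)[O-])cc1)[CH:6]=[C:2]=O`. The reactant is a four-membered ring that holds a carbonyl group and bears a methyl group and a nitrophenyl group. Read the labels with care. C2 is the carbonyl carbon. C5 carries the methyl group and one hydrogen, and it is bonded to C2 and to C7. C7 carries the nitrophenyl group and stands in a double bond to C6. C6 carries one hydrogen and is bonded to C2. So C2 has C5 on one side and C6 on the other, and the methyl-bearing carbon stands right next to the carbonyl carbon.

Now compare the two sides of the arrow. As drawn, C2-C5 breaks. C6-C7 drops to a single bond. C7-C5 rises to a double bond, and C2-C6 rises to a double bond, which leaves C2 doubly bonded to both C6 and oxygen. The methyl group stays on C5 and the nitrophenyl group stays on C7, so those two groups end up on the two carbons of one double bond.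

As drawn, from left to right, this step is an electrocyclic ring opening of a cyclobutenone to a vinylketene.

A name is only a name; the atoms still have to be followed. Read every energy as electronic energy at B3LYP-D3(BJ)/def2-SVP in the gas phase unless the sentence names something else, and every barrier as measured from the minimum at the reactant end of the path. The bond orders are of Wiberg's kind, in the IAO basis. Along the path the bonds change in one stage.

The bond to watch is C2-C5, the one bond that the drawing breaks. How long is it on the climb, and what order does it still have? At 26% of the stretch of the path in which the bonds change the electronic energy at B3LYP-D3(BJ)/def2-SVP in the gas phase is 18.1 kcal/mol above the minimum at the reactant end of the path, with C2-C5 at 1.85 Å (bond order 0.72).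

At what point is C2-C5 halfway through its change? C2-C5 is half changed at 48% of the stretch of the path in which the bonds change.

And the transition state, where does it lie? 52% of that stretch lies before the transition state.

Is that early or late, going by the breaking bond? Early or late is judged here by the bond order: the breaking bond has come 56% of its way at the transition state (early under 40%, late over 60%), which makes it central; the place on the way, in per cent of the stretch, is a second measure.

How high does the transition state stand? The climb comes out as a 24.9 kcal/mol barrier above the minimum at the reactant end of the path, in electronic energy at B3LYP-D3(BJ)/def2-SVP in the gas phase. Beside it stands a 27.7 kcal/mol barrier above the minimum at the reactant end of the path, in electronic energy at ωB97M-V/def2-TZVP//B3LYP-D3(BJ)/def2-SVP in the gas phase.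

What is left of C2-C5 on the far side of the transition state? At 75% of the stretch of the path in which the bonds change the electronic energy at B3LYP-D3(BJ)/def2-SVP in the gas phase is 20.0 kcal/mol above the minimum at the reactant end of the path, with C2-C5 at 2.30 Å (bond order 0.19). At 75% of that stretch the path is not yet at its end: the energy there lies 19.1 kcal/mol above the minimum at the product end of the path. Computed, the step has a reaction energy of 0.9 kcal/mol between the minima at the two ends of the path, in electronic energy at B3LYP-D3(BJ)/def2-SVP in the gas phase.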